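One bond forms in `C[C:8](=[CH2:5])[N-:3][N+:6]#[C:2]c1cccnc1>>C[C:8]1=[N:3][N:6]=[C:2](c2cccnc2)[CH2:5]1`: C2-C5. Nothing is drawn as breaking. The bonds around it are redrawn in the same step: C8-C5 drops to a single bond, N3-C8 rises to a double bond, and C2-N6, triple on the left, is double on the right. On the left N3 carries the negative formal charge and N6 the positive one, C2 bears the pyridine ring, C8 bears the methyl group, and C5 is a methylene end. The new bond closes a five-membered ring of C2, N6, N3, C8 and C5.

The step drawn here, read from left to right, is a 1,5-electrocyclisation of an N-vinyl nitrile imine.

Where was the geometry found? The saddle point and the minima on both sides were optimised at B3LYP-D3(BJ)/def2-SVP, and each other level named below is a single point on those geometries. For the energies, the level is B3LYP-D3(BJ)/def2-SVP in the gas phase and the energies are given in electronic energy, unless something else is named; a barrier is counted from the reactant at its lowest located minimum.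

What does each other level do to the barrier of this step? With the basis set as the sole change, going from B3LYP-D3(BJ)/def2-SVP to B3LYP-D3(BJ)/6-31G(d)//B3LYP-D3(BJ)/def2-SVP, in electronic energy in the gas phase, lowers the barrier, counted from the reactant at its lowest located minimum, by 2.9 kcal/mol. With the functional as the sole change, going from B3LYP-D3(BJ)/def2-SVP to ωB97X-D/def2-SVP//B3LYP-D3(BJ)/def2-SVP, in electronic energy in the gas phase, moves the barrier, counted from the reactant at its lowest located minimum, by 0.3 kcal/mol, which counts as about the same. Two further levels change both functional and basis set. For the first of them, going from B3LYP-D3(BJ)/def2-SVP to ωB97X-D/6-311+G(d,p)//B3LYP-D3(BJ)/def2-SVP, in electronic energy in the gas phase, lowers the barrier, counted from the reactant at its lowest located minimum, by 2.4 kcal/mol. For the second, going from B3LYP-D3(BJ)/def2-SVP to ωB97M-V/def2-TZVP//B3LYP-D3(BJ)/def2-SVP, in electronic energy in the gas phase, lowers the barrier, counted from the reactant at its lowest located minimum, by 3.9 kcal/mol.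

How high does the closure of the ring stand at each level? The level of the geometry assigns it a barrier of 17.0 kcal/mol above the reactant at its lowest located minimum, in electronic energy at B3LYP-D3(BJ)/def2-SVP in the gas phase. Taking the others in the order just used, the saddle point carries a barrier of 14.1 kcal/mol above the reactant at its lowest located minimum, in electronic energy at B3LYP-D3(BJ)/6-31G(d)//B3LYP-D3(BJ)/def2-SVP in the gas phase. Next comes a barrier of 16.7 kcal/mol above the reactant at its lowest located minimum, in electronic energy at ωB97X-D/def2-SVP//B3LYP-D3(BJ)/def2-SVP in the gas phase. The third entry is a barrier of 14.6 kcal/mol above the reactant at its lowest located minimum, in electronic energy at ωB97X-D/6-311+G(d,p)//B3LYP-D3(BJ)/def2-SVP in the gas phase. The last is a barrier of 13.1 kcal/mol above the reactant at its lowest located minimum, in electronic energy at ωB97M-V/def2-TZVP//B3LYP-D3(BJ)/def2-SVP in the gas phase.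

What separates the two ends of the step, the open chain `C=C(C)[N-][N+]#Cc1cccnc1` and the ring `CC1=NN=C(c2cccnc2)C1`? The calculation finds a reaction energy between the reactant and the product, each at its lowest located minimum, in electronic energy at B3LYP-D3(BJ)/def2-SVP in the gas phase that comes to -41.1 kcal/mol. In the order of the barriers, next stands a reaction energy between the reactant and the product, each at its lowest located minimum, in electronic energy at B3LYP-D3(BJ)/6-31G(d)//B3LYP-D3(BJ)/def2-SVP in the gas phase that comes to -46.0 kcal/mol. After it comes a reaction energy between the reactant and the product, each at its lowest located minimum, in electronic energy at ωB97X-D/def2-SVP//B3LYP-D3(BJ)/def2-SVP in the gas phase that comes to -49.3 kcal/mol. Then there is a reaction energy between the reactant and the product, each at its lowest located minimum, in electronic energy at ωB97X-D/6-311+G(d,p)//B3LYP-D3(BJ)/def2-SVP in the gas phase that comes to -51.0 kcal/mol. The series closes with a reaction energy between the reactant and the product, each at its lowest located minimum, in electronic energy at ωB97M-V/def2-TZVP//B3LYP-D3(BJ)/def2-SVP in the gas phase that comes to -53.0 kcal/mol.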